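The bonds to make in `C[C:9]#[N+:7][S-:2].c1coc([C:6]2=[CH:8]CCC2)n1>>C[C:9]1=[N:7][S:2][C@:6]2(c3ncco3)CCC[C@H:8]12` are C9-C8 and S2-C6, and nothing breaks outright as drawn. The new bonds are paid for with bond order already there: C9-N7 is drawn triple on the left and double on the right, and C8-C6 drops to a single bond.

Take the reactants one at a time. One is `C[C:9]#[N+:7][S-:2]`, a chain of three heavy atoms with a methyl group on C9. C9 is triply bonded to N7, which carries a formal positive charge, and N7 is singly bonded to S2, which carries a formal negative charge. The two ends of that chain are C9 and S2. The other reactant is `[CH:8]1=[C:6](c2ncco2)CCC1`, a cyclopentene ring whose double bond runs between C6 and C8. C6 carries the oxazole ring, joined through the oxazole carbon between its oxygen and nitrogen, and C8 carries one hydrogen.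

Now put the ends of the chain on the ends of the double bond. S2 goes to C6, the carbon with the oxazole, and C9 goes to C8, the carbon with the hydrogen. Both bonds form in the same step. The product is `C[C:9]1=[N:7][S:2][C@:6]2(c3ncco3)CCC[C@H:8]12`, with a five-membered ring of C9, N7, S2, C6 and C8. That ring shares C6-C8 with the old carbon ring, which keeps its five members and its three methylene groups. Count the neighbours atom by atom: C9 goes from two to three, S2 from one to two, and C6 and C8 each from three to four, while N7 stays at two. The formal charges drawn on N7 and S2 are gone on the right, and the methyl group and the oxazole ring come through as drawn.

Each number in a solvent rests on single points at the gas-phase geometries, in electronic energy at B3LYP-D3(BJ)/def2-SVP, and is set against the gas phase; the barrier is counted from the complex of the two partners; up to 0.5 kcal/mol counts as about the same. For this addition the calculation gives a barrier of 13.4 kcal/mol in the gas phase. Acetonitrile lowers the barrier by 0.1 kcal/mol in the conductor-like model and raises it by 0.2 kcal/mol in SMD: both count as about the same as in the gas phase. Toluene lowers the barrier by 0.1 kcal/mol in the conductor-like model and raises it by 0.9 kcal/mol in SMD: the first counts as about the same as in the gas phase. In the conductor-like model the barrier comes out about the same in acetonitrile and in toluene: 0.0 kcal/mol apart. Charges are IAO charges.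

The labelled atoms are C9, N7 and S2 of the chain and C6 and C8 of the cyclopentene double bond; at them C9-C8 and S2-C6 form, C9-N7 goes from triple to double as drawn, and C8-C6 drops to a single bond.

The labelled atoms bear about as much charge, whatever its sign, at the transition state as at the reactant end of the path. Take 100 steps computed alike whose labelled atoms bear about as much charge, signs aside, at the transition state: acetonitrile in the conductor-like model lowers the barrier in 47 of them, leaves it about the same in 35 and raises it in 18; this step is among the 35 with about the same barrier; in SMD acetonitrile leaves this step's barrier about the same.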